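Both paths start from a four-membered ring ketone, `C[C@:9]1(C2OCCO2)[CH:2]=[CH:7][C:3]1=O`. Walk round the ring as drawn. C3 carries the ketone oxygen, C7 and C2 each carry one hydrogen and are joined by the ring double bond, and C9 carries a methyl group and a dioxolane ring, the five-membered ring with two oxygens.

Both paths make the same bond changes. C3-C9, the single bond from the ketone carbon to the substituted ring carbon, breaks, and the four-membered ring is gone. C3-C7 rises to a double bond, and C3 becomes the central carbon of a ketene. C7-C2 drops to a single bond. C2-C9 rises to a double bond. What comes out is an open chain with the ketene at one end and a new alkene in the middle.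

The fork lies in that alkene. C9 holds two different groups, C2 holds a hydrogen and the ketene carbon C7, and the double bond can therefore carry them in two arrangements. Each path goes by the name of its alkene. The E-alkene path is drawn as `C[C@:9]1(C2OCCO2)[CH:2]=[CH:7][C:3]1=O>>C/[C:9](C1OCCO1)=[CH:2]\[CH:7]=[C:3]=O`. The Z-alkene path is drawn as `C[C@@:9]1(C2OCCO2)[CH:2]=[CH:7][C:3]1=O>>C/[C:9](C1OCCO1)=[CH:2]/[CH:7]=[C:3]=O`. The starting ketones in the two drawings are mirror images, but either enantiomer can take either path.

By bond order is meant the Wiberg bond order in the IAO basis, at B3LYP-D3(BJ)/def2-SVP. What length does the breaking bond reach on each path, and how far along the path does each transition state stand? How high is each barrier? Which of the two products lies lower?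

Start with the breaking bond. The optimised structure on the E-alkene path has C3-C9 at 2.13 Å at the E-alkene transition state. On the Z-alkene path the calculation has C3-C9 at 2.17 Å at the Z-alkene transition state.

Now for the energies. The level is ωB97M-V/def2-TZVP//B3LYP-D3(BJ)/def2-SVP in the gas phase and the energies are given in electronic energy, unless something else is named; a barrier is counted from the reactant at its lowest located minimum. From the common starting point, the barrier in electronic energy above the reactant at its lowest located minimum at ωB97M-V/def2-TZVP//B3LYP-D3(BJ)/def2-SVP in the gas phase on the Z-alkene path, 31.7 kcal/mol, and that on the E-alkene path, 30.9 kcal/mol, are about the same. Written as a gap, the barrier in electronic energy above the reactant at its lowest located minimum at ωB97M-V/def2-TZVP//B3LYP-D3(BJ)/def2-SVP in the gas phase of the E-alkene path and that of the Z-alkene path lie 0.8 kcal/mol apart, which counts as about the same. On the choice of alkene, the E-alkene path and the Z-alkene path lie too close to name a winner.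

Now the two transition states, one question at a time. For the breaking bond, C3-C9 at the Z-alkene transition state, 2.17 Å, is longer than that bond at the E-alkene transition state, 2.13 Å. And their place along the path? Here the E-alkene transition state is central, while the Z-alkene transition state is late.

What about the two open-chain products? The reaction energy in electronic energy between the reactant and the product, each at its lowest located minimum at ωB97M-V/def2-TZVP//B3LYP-D3(BJ)/def2-SVP in the gas phase on the E-alkene path, -2.6 kcal/mol, is lower than that on the Z-alkene path, -0.6 kcal/mol.

And the barriers at the level used for the geometries? The barrier in electronic energy above the reactant at its lowest located minimum at B3LYP-D3(BJ)/def2-SVP in the gas phase on the Z-alkene path, 28.6 kcal/mol, and that on the E-alkene path, 28.1 kcal/mol, are about the same.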